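`[CH:6]#[N+:1][NH-:3].CC(C)[C:5](C)=[CH2:7]`

Your two bonds to make are C6-C7 and N3-C5, and here is the reaction that holds them: `[CH:6]#[N+:1][NH-:3].CC(C)[C:5](C)=[CH2:7]>>CC(C)[C@:5]1(C)[NH:3][N:1]=[CH:6][CH2:7]1`. As drawn, from left to right, this step is a 1,3-dipolar cycloaddition of a nitrile imine to an alkene.

What are the two molecules? One partner, `[CH:6]#[N+:1][NH-:3]`, is a chain of three heavy atoms: C6, N1 and N3. C6 carries one hydrogen and is triple-bonded to N1. N1 carries a positive formal charge and bears no hydrogen. N3, at the other end of the chain, carries one hydrogen and a negative formal charge. The other partner, `[CH2:7]=[C:5](C)C(C)C`, is an alkene. Its double bond joins C7, a methylene end with two hydrogens, to C5, which bears a methyl group and an isopropyl group.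

What sits at the reacting atoms? Each end of the chain has its one hydrogen. On the alkene, both carbon substituents stand on C5, and C7 has hydrogens alone.

Which end meets which? As drawn, the carbon end C6 bonds to the methylene end C7, and the nitrogen end N3 bonds to the substituted carbon C5. At the saddle point, the reacting atoms C5, C7, C6, N1 and N3 form a ring of five atoms.

And what is new in the product, `CC(C)[C@@:5]1(C)[CH2:7][CH:6]=[N:1][NH:3]1`? It has a five-membered ring, and the formal charges are gone. C6-N1 is now a double bond, and C7-C5 drops to a single bond. C5 now bears four different groups, its methyl group, its isopropyl group, N3 and C7, and it is drawn with one configuration.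

On geometries from B3LYP-D3(BJ)/def2-SVP throughout: electronic energies in the gas phase, with barriers from the separated molecules. This step's barrier is 9.4 kcal/mol at M06-2X/def2-TZVP and 8.3 kcal/mol at ωB97M-V/def2-TZVP: it moves by -1.1 kcal/mol. Among the 173 steps of its class computed alike the median move is -1.2 kcal/mol; between -1.7 kcal/mol and -0.7 kcal/mol lie eight of ten: this step lies inside that span. A next step of this class computed alike: its barrier at M06-2X/def2-TZVP plus the class's median, give or take 0.5 kcal/mol, is what to expect at ωB97M-V/def2-TZVP: it held in eight of ten or more of these steps. This step's own sum, 8.2 kcal/mol, misses its barrier at ωB97M-V/def2-TZVP by 0.1 kcal/mol: within the allowance.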